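I start with what is drawn. One member is `C[N:1]([SiH3:3])[C:9](c1cc(F)cc(F)c1)=[O:8]`. N1 carries a methyl group and a silyl group. C9 carries O8 and the 3,5-difluorophenyl ring, and C9 is bonded to N1 as well. The other member is `C[N:1]([SiH3:3])[CH:9]=[O:8]`. There a hydrogen stands on C9, and everything else is the same. That is the one change.

Now the step, written for the ring member: `C[N:1]([SiH3:3])[C:9](c1cc(F)cc(F)c1)=[O:8]>>C/[N:1]=[C:9](\c1cc(F)cc(F)c1)[O:8][SiH3:3]`. Si3 leaves N1 and ends on O8. So Si3-O8 forms and Si3-N1 breaks. N1-C9 rises to a double bond, and C9-O8 drops to a single bond. Where does the change sit? C9 makes no bond to Si3. It stands next to N1 and O8, the two atoms that trade Si3. The two fluorines stand on the ring, further off.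

What would the ring do to this step? The forecaster pictured a negative charge spread over N1, C9 and O8 at the transition state. It reasoned that the ring would stabilize that charge and help the transition state. It also argued that the ring would have to twist there and give up conjugation with the carbonyl. The forecaster judged that this cost would slightly outweigh the help from the charge. The forecaster concluded that the hydrogen member should have the lower barrier. It guessed a size for that gap too.

The level is ωB97M-V/def2-TZVP//B3LYP-D3(BJ)/def2-SVP in the gas phase and the energies are given in electronic energy, unless something else is named; a barrier is counted from the reactant at its lowest located minimum. The blind forecast that the hydrogen member would have the lower barrier does not hold: the barrier in electronic energy above the reactant at its lowest located minimum at ωB97M-V/def2-TZVP//B3LYP-D3(BJ)/def2-SVP in the gas phase for the hydrogen member, 13.9 kcal/mol, is higher than that for the 3,5-difluorophenyl member, 10.6 kcal/mol. On the size of the gap, the blind forecast of 2.0 kcal/mol for the gap by which the hydrogen member would lie below the other, both barriers taken in electronic energy above the reactant at its lowest located minimum at ωB97M-V/def2-TZVP//B3LYP-D3(BJ)/def2-SVP in the gas phase, came out 5.3 kcal/mol too large. Going from one member to the other, the barrier in electronic energy above the reactant at its lowest located minimum at ωB97M-V/def2-TZVP//B3LYP-D3(BJ)/def2-SVP in the gas phase of the 3,5-difluorophenyl member lies 3.3 kcal/mol below that of the hydrogen member.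

Now I look at each transition state. The ring sits on C9. I take Si3-O8 next, then Si3-N1, then the charges around them. Bond orders are Wiberg bond orders in the IAO basis and charges are IAO charges, at B3LYP-D3(BJ)/def2-SVP. The two members are about the same in the Si3-O8 distance, the Si3-N1 distance, the charge on Si3 and the charge on N1, all at the transition state. That leaves O8. The charge on O8 at the transition state of the 3,5-difluorophenyl member, -0.54 e, is more negative than that at the transition state of the hydrogen member, -0.51 e.

Where does each transition state sit on the path? The transition state is central in both members. And where does the step end? The reaction energy in electronic energy between the separate, relaxed molecules of the two sides at ωB97M-V/def2-TZVP//B3LYP-D3(BJ)/def2-SVP in the gas phase for the hydrogen member, 2.6 kcal/mol, and that for the 3,5-difluorophenyl member, 3.0 kcal/mol, are about the same. I finish with the barriers at the geometry's own level: the barrier in electronic energy above the reactant at its lowest located minimum at B3LYP-D3(BJ)/def2-SVP in the gas phase for the 3,5-difluorophenyl member, 12.2 kcal/mol, is lower than that for the hydrogen member, 16.5 kcal/mol.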